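Bonds to make and break, in `O=C[c:9]1ccc[c:1]([O:5][CH2:10][CH:4]=[CH2:2])[cH:8]1>>O=C[C:9]1=CC=C[C:1](=[O:5])[C@H:8]1[CH2:2][CH:4]=[CH2:10]`: C8-C2 forms and O5-C10 breaks. The step drawn here, read from left to right, is a Claisen-type [3,3]-sigmatropic rearrangement of an allyl vinyl or allyl aryl ether, sulfide or amine. The reactant `[CH2:2]=[CH:4][CH2:10][O:5][c:1]1ccc[c:9](C=O)[cH:8]1` is a benzene ring with two groups on it: C1 carries the ether oxygen O5, and C9 carries an aldehyde group. C8 is the ring carbon between those two, and it bears one hydrogen. The allyl chain runs from O5 to the methylene carbon C10, then to C4, which bears one hydrogen, and ends in the terminal methylene carbon C2, with a double bond between C4 and C2. At the saddle point six of the seven labelled atoms form a ring, boat in shape, and the other labelled atom lies outside it. The product `[CH2:10]=[CH:4][CH2:2][C@@H:8]1[C:1](=[O:5])C=CC=[C:9]1C=O` is a cyclohexadienone. In it C1-O5 rises to a double bond, the ketone of the new ring system, and C10-C4 rises to a double bond, while C4-C2, C8-C1 and C9-C8 each drop to a single bond. C8 now bears one hydrogen and the allyl chain, attached through C2, and C10 is the terminal methylene carbon.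

B3LYP-D3(BJ)/def2-SVP, gas phase, for energies, geometries and harmonic frequencies alike; in this class one molecule passes through the saddle point, and both barriers count from the reactant at its lowest located minimum. To the electronic barrier is added the change in zero-point energy, the energy that a molecule's vibrations keep even at absolute zero. -1.8 kcal/mol: that is the correction of this step, whose barrier is 36.6 kcal/mol in electronic energy and 34.8 kcal/mol with zero-point energy. 2,211 steps counted for the class: a median correction of -1.4 kcal/mol, four in five between -1.8 kcal/mol and -0.9 kcal/mol; this step's correction lies at the lower end of that range. A margin of 0.5 kcal/mol around the electronic barrier less 1.4 kcal/mol took in at least four in five of these steps: keep it for a further step. Checked on this step itself: 35.2 kcal/mol from the rule, 34.8 kcal/mol from the calculation, a distance of 0.4 kcal/mol, inside the margin.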